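What stands on the reacting atoms can be read directly from the reaction as drawn, `[CH:5]#[N+:3][NH-:8].C[Si](C)(C)[C:7](C)=[CH2:2]>>C[Si](C)(C)[C@@:7]1(C)[CH:5]=[N:3][NH:8][CH2:2]1`. The step drawn here, read from left to right, is a 1,3-dipolar cycloaddition of a nitrile imine to an alkene.

The partner `[CH:5]#[N+:3][NH-:8]` is a chain of three heavy atoms, C5, N3 and N8. C5 carries one hydrogen and is joined to N3 by a triple bond. N3 carries the formal positive charge and bears no substituent of its own. N8 carries the formal negative charge and one hydrogen. Neither end of this chain bears a carbon substituent.

The alkene `C[Si](C)(C)[C:7](C)=[CH2:2]` has two different ends. C2 is a methylene end with two hydrogens. C7 carries no hydrogen: it bears a methyl group and a trimethylsilyl group, whose silicon atom stands directly on this reacting carbon and carries three methyl groups of its own.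

Two bonds form, and each joins one end of the chain to one end of the alkene. C5-C7 forms between the hydrogen-bearing carbon of the chain and the alkene carbon that holds the methyl and trimethylsilyl groups. N8-C2 forms between the nitrogen end of the chain and the methylene end. No bond is drawn as broken. C5-N3 is drawn as a triple bond in the reactant and as a double bond in the product, and C7-C2 drops to a single bond. N3-N8 is drawn as a single bond on both sides of the arrow, and the two formal charges of the chain are absent from the product.

The product `C[Si](C)(C)[C@@:7]1(C)[CH:5]=[N:3][NH:8][CH2:2]1` is a neutral ring of five atoms, which run C7, C5, N3, N8, C2 and back to C7. C5 keeps its hydrogen, N8 keeps its hydrogen, and C2 is now a methylene group between N8 and C7. C7 is a stereocentre as drawn, holding the methyl group, the trimethylsilyl group and its two ring bonds.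

In the transition state the reacting atoms C5, N3, N8, C2 and C7 form a ring of five atoms. How far have C5-C7 and N8-C2 come at this saddle point?

Counted from the complex of the two partners, the energies are electronic, at B3LYP-D3(BJ)/def2-SVP in the gas phase; how far a bond has come is measured by the share made of its change in Wiberg bond order from end to end of the path. This step's barrier is 11.9 kcal/mol and its reaction energy -52.7 kcal/mol. At the saddle point C5-C7 measures 2.34 Å (bond order 0.25) and N8-C2 measures 2.37 Å (bond order 0.24). There the two forming bonds have come 24% of their way on the mean; in its class, 273 steps computed alike, the median is 23% and eight of ten lie between 19% and 26%: this step lies inside that span. Up to a reaction energy of -56.0 kcal/mol, their median, these steps make up the more downhill half, with saddle points at a median of 22%; the other half at 25%: in this class the bonds have come less far at the saddle points of the more downhill steps; this step is of the less downhill half. Beside two other classes computed alike, from the most downhill on, each with its median reaction energy and the median of how far the bonds have come at its saddle points: this step's own class, 273 steps: -56.0 kcal/mol, 23%; 2,117 steps of the kind a Claisen-type [3,3]-sigmatropic rearrangement of an allyl vinyl or allyl aryl ether, sulfide or amine: -16.3 kcal/mol, 44%; 73 steps of the kind a 1,5-shift of an acyl group between the two oxygens of an enol ester of a 1,3-dicarbonyl compound: +0.3 kcal/mol, 50%. Eight of ten or more of the steps of this step's class keep within 4 points of its median; allow for as much on a next step of the class; less far the more downhill that next step is.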